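`C[C:1](C)=[N+:3]=[N-:6].C/[CH:5]=[CH:2]/CO>>C[C:1]1(C)[N:3]=[N:6][C@@H:5](C)[C@@H:2]1CO`

`C[C:1](C)=[N+:3]=[N-:6].C/[CH:2]=[CH:5]/C>>C[C:1]1(C)[N:3]=[N:6][C@H:5](C)[C@H:2]1C`

The two reactions shown share their class: either one, taken from left to right as drawn, is a 1,3-dipolar cycloaddition of a diazo compound to an alkene.

Same in the hydroxymethyl member and the methyl member: the left-hand side holds the diazo compound, where C1 carries two methyl groups and is doubly bonded to N3, and N3 is doubly bonded to N6. N3 has the formal positive charge, N6 the formal negative one. Its partner on the left is an alkene with the double bond C2-C5, and C5 carries a methyl group in both members. The right-hand side of each member is one molecule, a ring of five atoms running C1, N3, N6, C5, C2 and back to C1. Two bonds are new on the right: C1-C2 forms and N6-C5 forms. As drawn, no bond is gone outright. C1-N3 drops to a single bond, C2-C5 drops to a single bond, and the formal charges on N3 and N6 are gone. The one change between the members is the group on C2: a hydroxymethyl group in the hydroxymethyl member, a methyl group in the methyl member. On the left-hand side it sits directly on the alkene carbon C2, on the right-hand side directly on the ring carbon C2. That puts it on an atom whose bonds change, on both sides.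

Lower means further towards the negative; at 1.0 kcal/mol or less apart, two reaction energies are too close to call; for both members the reaction energy is taken between the separate, relaxed molecules of the two sides, right-hand side less left-hand side; the four numbers rest on the structures optimised at B3LYP-D3(BJ)/def2-SVP, on which the harmonic frequencies are computed at the same level; neither the level nor the medium changes: each number is a reaction energy at B3LYP-D3(BJ)/def2-SVP in the gas phase; free energy is meant at 298.15 K, with each molecule as an ideal gas at 1 atm; a product that is one molecule has less free motion than the two reactants had, and only the free energy counts that loss of entropy.

The reaction energies in electronic energy are -36.5 kcal/mol (the hydroxymethyl member) and -35.2 kcal/mol (the methyl member), so that the hydroxymethyl member lies 1.3 kcal/mol lower.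

The hydroxymethyl member's reaction energy in free energy amounts to -17.3 kcal/mol, the methyl member's to -16.6 kcal/mol: too close to call, the difference being 0.7 kcal/mol.

On paper, the methyl member's reaction forwards and the hydroxymethyl member's backwards add up to an exchange, whose energy is the methyl member's reaction energy less the hydroxymethyl member's.

The shifts from electronic energy to free energy are +19.2 kcal/mol (the hydroxymethyl member) and +18.6 kcal/mol (the methyl member); the difference reads +1.3 kcal/mol in electronic energy and +0.7 kcal/mol in free energy and so changes by 0.6 kcal/mol.

In this class, where 132 pairs of 150 reactions are counted, a pair's difference changes by a median of 0.4 kcal/mol, against 17.9 kcal/mol for a reaction energy alone, both as sizes; in eight pairs out of ten the change is 0.8 kcal/mol or less; ranking is possible in electronic energy for 92 pairs: in free energy the ranking comes out the same in 81, opposite in none, too close to call in 11; that count includes this pair.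

For one more pair from the class, no correction is applied: the difference in electronic energy is taken over in free energy, and eight times out of ten that misses by 0.8 kcal/mol or less; the ranking is kept in 81 of 92 ranked pairs; single reaction energies are shifted at least twice as much, 17.9 kcal/mol against 0.4 kcal/mol in the median; agreement between the two settings is counted; the accuracy of the harmonic treatment is a separate matter.

Carried over unchanged, this pair's difference would be off by 0.6 kcal/mol, within the 0.8 kcal/mol allowed; the ranking that can be given in electronic energy, with the hydroxymethyl member lower, is too close to call in free energy.

How often such an estimate holds was counted on some computed cases of the class; for further cases it may hold less often.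

B3LYP-D3(BJ)/def2-SVP puts the electronic reaction energies too high: on the same geometries ωB97M-V/def2-TZVP gives -43.7 kcal/mol for the hydroxymethyl member and -42.9 kcal/mol for the methyl member.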